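Start with the groups next to the metal, for your question of where the hydrogen on iron goes begins with them: `CCc1[nH]c2nc(Sc3cccnc3)nc(OC)c2c1[CH:1]=[O:8].[FeH2:3]<-1<-2(<-[C-]#[O+])<-[P:7](C(C)C)(CC[NH:5]2CC[P:4]1(C(C)C)C(C)C)C(C)C>>CCc1[nH]c2nc(Sc3cccnc3)nc(OC)c2c1[CH2:1][O-:8].[FeH+:3]<-1<-2(<-[P:4](CC[NH:5]1CC[P:7]2(C(C)C)C(C)C)(C(C)C)C(C)C)<-[C-]#[O+]`. In the starting complex Fe3 holds carbon monoxide and an amine pincer with two diisopropylphosphino arms, and H3a and H3b sit on Fe3 beside them. In that pincer, N5 carries H5, and ethylene bridges tie N5 to P4 and P7. The other partner is an aldehyde: C1 carries O8 and sits on a pyrrole ring fused to a pyrimidine ring, which bears a methoxy group and a sulfur link to a pyridine ring, while the pyrrole ring also holds an ethyl group. The change drawn is a hydride transfer from iron to a carbonyl carbon, which gives an ion pair. As the drawing has it, C1-H3b forms, and Fe3-H3b breaks. OrbMol v2 (a neural network potential) gave energies and structures.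

The drawing leaves several questions open. Do the partners begin apart? At the start the two drawn molecules form one complex. Which spin state holds along the step? All three points were computed with paired spins, as a singlet. Does H3b part from iron completely? The drawing omits it, but at the end H3b is still held by Fe3 as well. And what does H5 do? H5 stays on N5, and at the end it holds O8 in an ion pair, and its own move was not followed.

Now for the shape along the step. No bond lengths are given for the start and the end, as too few were checked. Take the moving hydrogen first. At the saddle point C1-H3b measures 1.56 Å, and Fe3-H3b reads 1.64 Å in the transition state. Then look at the atoms around the new ion pair. At the saddle point O8···H5 is 1.74 Å, and N5-H5 is 1.04 Å in the transition state. O8-C1 reads 1.25 Å in the transition state. The frame on iron comes last. At the saddle point Fe3-N5 stands at 2.06 Å, and at the saddle point Fe3-P7 reads 2.22 Å. Fe3-P4 reads 2.19 Å at the saddle, and at the saddle point Fe3-H3a stands at 1.55 Å.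

Now the energies. OrbMol v2 imitates ωB97M-V/def2-TZVPD, and a small network trained at that level on similar steps corrected the electronic energies. The electronic energies contain no zero-point energy, while a hydrogen moves in this step. Energies are gas-phase electronic energy, measured from the starting form. Reaching the transition state takes a barrier that comes to 10.1 kcal/mol. Just one starting conformer and arrangement of the partners was followed. The end lies 8.9 kcal/mol above the start. In one direction, forward or back, the barrier lies near the method's error. The other steps of the cycle were left out.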